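What did the forecaster have? It had the structures, the bonds that change, the level and the medium. It had no number from the calculation: no energy, no length, no bond order. I start from the same place.

The reactant is `Fc1cccc([C:2]2=[CH:9][CH2:4][C:5](=[O:6])[CH2:3]2)c1`. The ring has five atoms. C5 carries the oxygen O6 as a ketone. Its two ring neighbours are the methylene carbons C3 and C4. C2 and C9 share the drawn double bond. C2 also carries the aryl ring, and the fluorine on that ring stands meta. The products are `[C-:5]#[O+:6]` and the diene `[CH2:4]=[CH:9][C:2](=[CH2:3])c1cccc(F)c1`. So C4-C5 and C3-C5 break, and C5 leaves with O6. C4-C9 rises to a double bond. C2-C3 rises to a double bond. C9-C2 drops to a single bond. C5-O6 rises to a triple bond. I commit to that bookkeeping before I touch any energy.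

Now the forecaster's reasoning. It reasoned that both bonds to C5 would go in one concerted event. The forecaster judged that the step must pay for two carbon-carbon single bonds. It expected the new pi bonds to be only partly built at the saddle point. The forecaster argued that this payment would set the barrier.

Next, the aryl ring. The forecaster reasoned that the aryl ring on C2 would conjugate with the growing C2-C3 pi bond. That should favour the C3 side. So the two breaking bonds were expected to be unequal at the saddle point. The forecaster expected C3-C5 to be the more stretched bond. C4-C5 should stretch less.

Last, the position of the saddle point. The forecaster judged that the diene pi system would be only partly formed there. It thought that the carbonyl carbon would still be short of the carbon monoxide geometry. It concluded that the transition state should stand in the middle of the path.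

Now I turn to the calculation. I go straight to the top of the path. The saddle point has a single imaginary frequency of 500i cm-1, and the path has a single stage. How high is it? One convention first: what follows is free energy (harmonic, 1 atm) at ωB97M-V/def2-TZVP on geometries from B3LYP-D3(BJ)/def2-SVP in the gas phase wherever nothing else is named, with each barrier counted from the minimum at the reactant end of the path. The calculation gives a barrier of 53.5 kcal/mol in free energy (harmonic, 1 atm) above the minimum at the reactant end of the path at ωB97M-V/def2-TZVP//B3LYP-D3(BJ)/def2-SVP in the gas phase. The blind forecast of 49.0 kcal/mol for the barrier in free energy (harmonic, 1 atm) above the minimum at the reactant end of the path at ωB97M-V/def2-TZVP//B3LYP-D3(BJ)/def2-SVP in the gas phase lies 4.5 kcal/mol under the calculated value. The step as a whole carries an 18.0 kcal/mol reaction energy in free energy (harmonic, 1 atm) between the minima at the two ends of the path at ωB97M-V/def2-TZVP//B3LYP-D3(BJ)/def2-SVP in the gas phase.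

Now the two bonds at C5. The optimised ketone has C4-C5 measuring 1.53 Å at the reactant end of the path. Next comes C4-C5 measuring 2.18 Å at the transition state. The forecast of 2.08 Å for C4-C5 is 0.10 Å shorter than the calculated value and counts as a hit. The other bond stands in the ketone as C3-C5 measuring 1.53 Å at the reactant end of the path. The top of the path has C3-C5 measuring 2.07 Å at the transition state. The forecast of 2.28 Å for C3-C5 is 0.21 Å longer than the calculated value. C4-C5 at the transition state, 2.18 Å, is longer than C3-C5, 2.07 Å. So the forecast that C3-C5 would be the more stretched bond does not hold.

I look at the motion over the top. C4-C5 makes up 44% of the stretching of the two breaking bonds in the imaginary mode, and C3-C5 makes up 56% of the stretching of the two breaking bonds in the imaginary mode.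

For the electrons I need a scale: charges are IAO charges and bond orders are Wiberg bond orders in the IAO basis, at B3LYP-D3(BJ)/def2-SVP. Around C5 the saddle point shows C4-C5 with a bond order of 0.38 at the transition state and C3-C5 with a bond order of 0.44. The bond order of C4-C5 at the transition state, 0.38, is smaller than that of C3-C5, 0.44. The four-carbon chain shows C4-C9 with a bond order of 1.46 at the transition state, C2-C3 with a bond order of 1.36 and C9-C2 with a bond order of 1.36. The leaving fragment has C5-O6 with a bond order of 2.26.

Then the atoms. C5 is the atom that leaves with O6. The ketone holds C5 with a charge of 0.40 e at the reactant end of the path, and the top of the path holds C5 with a charge of 0.21 e at the transition state. C4 and C3 are the two methylene ends. The ketone has C4 with a charge of -0.30 e at the reactant end of the path and C3 with a charge of -0.31 e. The top of the path has C4 with a charge of -0.27 e at the transition state and C3 with a charge of -0.27 e.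

How far have the bonds come? C4-C5 stands at 61% of its change in bond order, and C3-C5 stands at 55% of its change in bond order. On average the two breaking bonds stand at 58% of their change in bond order, with a synchronicity of 0.95 at the transition state. The blind forecast that the transition state would be central holds: the transition state is central.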